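What barrier does the step `NC(=O)[CH:6]=[CH2:4].Fc1ccc([C:7](=[O:1])[O:10][OH:5])cc1>>NC(=O)[C@H:6]1[CH2:4][O:5]1.Fc1ccc([C:7]([OH:1])=[O:10])cc1` have, and what does its transition state look like?

The forecaster pictured the peroxide oxygen O5 passing to both alkene carbons in a single transition state. It reasoned that the primary amide on C6 would lower the electron density of the double bond and make it a poorer nucleophile toward the electrophilic peroxide oxygen. For the barrier the forecaster assumed a reference value for an unactivated alkene with a simple peracid. It reasoned that the deactivated alkene would add one penalty and that the s-trans arrangement would add a further one. The barrier should sit above the reference by both penalties. The forecaster expected the oxygen to approach the two carbons unequally, with C4 attacked more closely. It reasoned that C6 would lag behind and carry the longer forming bond because the amide on C6 should leave it less electron-rich, but that premise is mistaken: the conjugated carbonyl makes the far carbon, C4, the electron-poor end. It argued that the O5-O10 bond should be appreciably stretched at the saddle point. The forecaster concluded that an electron-poor alkene would need more bond formation at the crest of the barrier than a rich alkene. It expected a central transition state.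

The drawing fixes what has to change. C4 and C6 are the two carbons of the double bond: C4 is a methylene end and C6 carries the amide group. On the other side the chain runs from C7 through O10 to O5, and O5 carries H5. C7 also carries O1 as its carbonyl oxygen and stands on the ring that bears the fluorine. C4-O5 and C6-O5 form, O5-O10 breaks, O5-H5 breaks and H5-O1 forms. C4-C6 drops to a single bond, C7-O1 drops to a single bond and O10-C7 rises to a double bond. H5 has to travel from O5 to O1, and O10 ends as the carbonyl oxygen of the acid. The drawn product `NC(=O)[C@H]1CO1` has a three-membered ring of two carbons and one oxygen, and `O=C(O)c1ccc(F)cc1` is the acid that remains.

As drawn, from left to right, this step is an epoxidation of an alkene by a peracid (the Prilezhaev reaction).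

Partner A is `[CH2:4]=[CH:6]C(N)=O`, which bears C4 and C6, and partner B is `[O:1]=[C:7]([O:10][OH:5])c1ccc(F)cc1`, which bears O1, O5, C7, H5 and O10.

The first matter is the height of the barrier; here the level is ωB97M-V/def2-TZVP//B3LYP-D3(BJ)/def2-SVP in the gas phase, energies are told in electronic energy with zero-point energy and a barrier is measured from the separated molecules, save where something else is named. One set of structures, the saddle point and the minima on both sides as optimised at B3LYP-D3(BJ)/def2-SVP, gives a barrier in electronic energy with zero-point energy above the separated molecules in the gas phase of 13.1 kcal/mol at B3LYP-D3(BJ)/def2-SVP, 26.6 kcal/mol at M06-2X/6-311+G(d,p), 26.0 kcal/mol at M06-2X/6-31G(d), 16.4 kcal/mol at PBE0-D3(BJ)/def2-SVP and 24.9 kcal/mol at ωB97M-V/def2-TZVP. The blind forecast of 22.0 kcal/mol for the barrier in electronic energy with zero-point energy above the separated molecules at ωB97M-V/def2-TZVP//B3LYP-D3(BJ)/def2-SVP in the gas phase lies 2.9 kcal/mol under the calculated value. For the whole step the calculation gives a reaction energy of -49.0 kcal/mol at ωB97M-V/def2-TZVP//B3LYP-D3(BJ)/def2-SVP in the gas phase, in electronic energy with zero-point energy, between the separate, relaxed molecules of the two sides.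

The geometry of the saddle point comes next, beginning with the peroxide link. The bond O5-O10 has an O5-O10 distance of 1.43 Å at the reactant end of the path, and the optimised saddle point has an O5-O10 distance of 1.84 Å at the transition state. The forecast of 1.85 Å for O5-O10 is 0.01 Å longer than the calculated value and counts as a hit. Turning to the two carbons that receive O5, C4-O5 at the transition state, 1.96 Å, is shorter than C6-O5, 2.18 Å. The blind forecast of 2.20 Å for C6-O5 at the transition state is 0.02 Å longer than the calculated value and counts as a hit. On the route of the hydrogen between its two oxygens, H5-O1 at the transition state, 1.56 Å, is longer than O5-H5, 1.03 Å.

Bond orders are the next measure; bond orders are Wiberg bond orders in the IAO basis and charges are IAO charges, at B3LYP-D3(BJ)/def2-SVP. At the alkene carbons, the bond order of C4-O5 at the transition state, 0.37, is larger than that of C6-O5, 0.27. The alkene link itself stands with a C4-C6 bond order of 1.50 at the transition state, and the carboxyl carbon shows an O10-C7 bond order of 1.29 and a C7-O1 bond order of 1.55. At the peroxide end, the bond order of O5-O10 at the transition state, 0.51, is smaller than that of O5-H5, 0.67. Charge passes between the two molecules as well: partner A has given up 0.31 e of charge at the transition state, and partner B has taken up 0.31 e of charge at the transition state. The departing atom O10 shows a charge of -0.17 e on O10 at the reactant end of the path, and then a charge of -0.35 e on O10 at the transition state.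

How far has each bond come at the saddle point? C4-O5 has made 40% of its change in bond order, and C6-O5 has made 30% of its change in bond order. O5-O10 has made 48% of its change in bond order. For the hydrogen, H5-O1 has made 15% of its change in bond order, and O5-H5 has made 14% of its change in bond order. On average the several forming and breaking bonds stand at 29% of their change in bond order, with a synchronicity of 0.75 at the transition state. The path has a single stage. The blind forecast that the transition state would be central does not hold: the saddle point is early.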